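`N[C:1]1=[CH:4][CH2:8][C:3]1=O`

Four carbon atoms, C1, C4, C8 and C3, form the ring in which every bond of this step changes, and at the saddle point the reacting atoms form this ring of four atoms. The reactant `N[C:1]1=[CH:4][CH2:8][C:3]1=O` carries an amino group on C1 and a carbonyl oxygen on C3; C4 bears one hydrogen and C8 is a methylene carbon. The product is the open chain `N[C:1](=[C:3]=O)[CH:4]=[CH2:8]`. Comparing the two drawings gives the bond changes. C8-C3 breaks. C8-C4 rises to a double bond. C1-C4 drops to a single bond. C3-C1 rises to a double bond, so that C3 ends with two double bonds, one to C1 and one to oxygen, while C8 becomes a terminal methylene end. The whole step reads `N[C:1]1=[CH:4][CH2:8][C:3]1=O>>N[C:1](=[C:3]=O)[CH:4]=[CH2:8]`.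

The saddle point and the minima on both sides of it were optimised at B3LYP-D3(BJ)/def2-SVP in the gas phase; every other level enters as a single point on those structures. Two questions are open. How high is the barrier for opening the ring at the level of the optimisation? How does the number move when the energy is evaluated at each of the other two levels? For what comes next, energies are given in electronic energy at B3LYP-D3(BJ)/def2-SVP in the gas phase, unless something else is named, and a barrier is counted from the minimum at the reactant end of the path.

For the climb from the ring to the saddle point the calculation gives a barrier in electronic energy above the minimum at the reactant end of the path at B3LYP-D3(BJ)/def2-SVP in the gas phase that comes to 30.4 kcal/mol. Next, the calculation gives a barrier in electronic energy above the minimum at the reactant end of the path at B3LYP/def2-SVP//B3LYP-D3(BJ)/def2-SVP in the gas phase that comes to 30.9 kcal/mol. The third level yields a barrier in electronic energy above the minimum at the reactant end of the path at M06-2X/def2-TZVP//B3LYP-D3(BJ)/def2-SVP in the gas phase that comes to 33.0 kcal/mol.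

The energy of the open chain relative to the ring is the second quantity. The calculation gives a reaction energy of 10.6 kcal/mol in electronic energy between the minima at the two ends of the path at B3LYP-D3(BJ)/def2-SVP in the gas phase. It then gives a reaction energy of 10.8 kcal/mol in electronic energy between the minima at the two ends of the path at B3LYP/def2-SVP//B3LYP-D3(BJ)/def2-SVP in the gas phase. The third value obtained is a reaction energy of 10.4 kcal/mol in electronic energy between the minima at the two ends of the path at M06-2X/def2-TZVP//B3LYP-D3(BJ)/def2-SVP in the gas phase.

The shifts of the barrier are taken in the same order of levels. According to the calculation, going from B3LYP-D3(BJ)/def2-SVP to B3LYP/def2-SVP//B3LYP-D3(BJ)/def2-SVP, in electronic energy in the gas phase, moves the barrier, counted from the minimum at the reactant end of the path, by 0.5 kcal/mol, which counts as about the same. According to the calculation, going from B3LYP-D3(BJ)/def2-SVP to M06-2X/def2-TZVP//B3LYP-D3(BJ)/def2-SVP, in electronic energy in the gas phase, raises the barrier, counted from the minimum at the reactant end of the path, by 2.6 kcal/mol.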